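Trust nothing that cannot be read off the drawing. Here is the drawing: `CC[C:2]#[N+:4][N-:9]C.FC(F)(F)OC[C:6]#[CH:7]>>CC[c:2]1[n:4][n:9](C)[cH:7][c:6]1COC(F)(F)F`. In `CC[C:2]#[N+:4][N-:9]C`, C2 carries an ethyl group and is triple-bonded to N4, which bears the formal positive charge. N9, bonded to N4, bears the formal negative charge and a methyl group. In `FC(F)(F)OC[C:6]#[CH:7]`, C7 is the terminal carbon of the triple bond and keeps its hydrogen, while C6 carries a methylene group, and that methylene group leads through an oxygen to a trifluoromethyl group.

The step drawn here, read from left to right, is a 1,3-dipolar cycloaddition of a nitrile imine to an alkyne.

The drawn product is `CC[c:2]1[n:4][n:9](C)[cH:7][c:6]1COC(F)(F)F`. Two bonds form. C2-C6 joins the carbon with the ethyl group to the carbon with the methylene group. N9-C7 joins the nitrogen with the methyl group to the terminal carbon, the one with the hydrogen. Follow the ring of the product round and it runs C2, N4, N9, C7, C6 and back to C2. The ethyl group, the methyl group and the methylene group stay on the atoms that held them. C6-C7 and C2-N4, each drawn triple on the left, stand as ring bonds on the right.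

That much is drawing, and from here on the calculation speaks. Its terms: the setting, unless another is named: electronic energy, B3LYP-D3(BJ)/def2-SVP, the gas phase, with a barrier measured from the complex of the two partners. For the bonds, by bond order is meant the Wiberg bond order in the IAO basis, by charge the IAO charge.

Where on the path does the transition state lie? The transition state is reached at 21% of the stretch of the path in which the bonds change. And how high is it? The calculation gives a barrier of 7.1 kcal/mol in electronic energy above the complex of the two partners at B3LYP-D3(BJ)/def2-SVP in the gas phase. Beside it stands a barrier of 9.2 kcal/mol in electronic energy above the complex of the two partners at ωB97M-V/def2-TZVP//B3LYP-D3(BJ)/def2-SVP in the gas phase.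

How far have the two forming bonds come at that saddle point? The two forming bonds have made 15% of their change in bond order at the transition state, on average: by that measure (under 40% early, over 60% late) it is early; where it lies on the way, in per cent of the stretch, is another measure. Has one of them, C2-C6 or N9-C7, moved further than the other there? N9-C7 and C2-C6 are about equally far along at the transition state.

What do C2-C6 and N9-C7 look like once the saddle point lies behind them? The point at 51% of the stretch of the path in which the bonds change has an electronic energy at B3LYP-D3(BJ)/def2-SVP in the gas phase of 10.3 kcal/mol below the complex of the two partners, with 2.01 Å for C2-C6 (bond order 0.65), 1.97 Å for N9-C7 (0.65). Where does each of the two reach the middle of its change? C2-C6 reaches half of its change at 51% of the stretch of the path in which the bonds change, and N9-C7 reaches half of its change at 51% of that stretch. Do they change one after the other, or as a pair? Along the path C2-C6 and N9-C7 change together.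

One more look at C2-C6 and N9-C7: how long are they towards the close of the stretch? The point at 97% of the stretch of the path in which the bonds change has an electronic energy at B3LYP-D3(BJ)/def2-SVP in the gas phase of 86.6 kcal/mol below the complex of the two partners, with 1.47 Å for C2-C6 (bond order 1.23), 1.40 Å for N9-C7 (1.22).

At 97% of that stretch the path is not yet at its end: the energy there lies 23.6 kcal/mol above the minimum at the product end of the path. For the step the calculation finds a -110.2 kcal/mol reaction energy in electronic energy between the minima at the two ends of the path at B3LYP-D3(BJ)/def2-SVP in the gas phase.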